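`F[C:9]([CH:6]=[CH2:3])=[CH2:1].CO/[CH:5]=[CH:4]/C#N`

The ring in which the bonds change has six atoms: C1, C9, C6, C3, C5 and C4. Four of them belong to the diene `F[C:9]([CH:6]=[CH2:3])=[CH2:1]`, an open chain of four carbons. C1 and C3 are its two methylene ends, C6 carries one hydrogen, and C9 carries a fluorine atom. The substituent on the diene therefore stands on an inner carbon, directly bonded to the methylene end C1. The remaining two ring atoms belong to the alkene `CO/[CH:5]=[CH:4]/C#N`, drawn as the trans isomer. Each of its two alkene carbons carries one hydrogen and one group: C5 bears a methoxy group through oxygen, and C4 bears a cyano group through the nitrile carbon.

The two molecules join at their ends. The bond C3-C5 forms between the unsubstituted end of the diene and the methoxy-bearing carbon, and the bond C1-C4 forms between the methylene end next to the fluorine-bearing carbon and the cyano-bearing carbon. In the same step, C3-C6 drops to a single bond, C9-C1 drops to a single bond, and C5-C4 drops to a single bond, while C6-C9 rises to a double bond.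

The product `CO[C@@H:5]1[CH2:3][CH:6]=[C:9](F)[CH2:1][C@H:4]1C#N` is a cyclohexene with one ring double bond, between C6 and C9. Fluorine remains on C9, one end of that double bond, and C6 keeps its hydrogen. C1 and C3 are now ring methylene groups. The methoxy group stands on C5 and the cyano group on C4, two neighbouring ring carbons, and both are stereocentres as drawn. C1 lies between C4 and C9 and links the cyano-bearing carbon to the fluorine-bearing carbon. C5 stands opposite C9 across the ring.

For this reaction's class there is a card, counted over 50 reactions that we computed ourselves; as drawn, each is a Diels-Alder reaction, and each has a path that joins its two ends; all of them are computed here along the path that puts the dienophile's carbonyl, cyano or nitro group exo (away from the diene's inner carbons) and places the carbon that bears it 1,3 to the diene's substituted carbon on the new ring, and pair a 2-substituted open-chain diene with an (E)-1,2-disubstituted alkene. At ωB97M-V/def2-TZVP//B3LYP-D3(BJ)/def2-SVP in the gas phase, all energies are electronic; a barrier counts from the separated molecules. The card's barriers have a median of 19.4 kcal/mol; eight of ten lie between 16.4 kcal/mol and 24.2 kcal/mol. The card's test on itself: each member is left out in turn and given the median of the others; the mean absolute error is 2.6 kcal/mol, and 54% of the estimates lie within two kcal/mol. The card's estimate for this reaction, made without it, comes to 19.3 kcal/mol. Computed for this reaction itself, the barrier is 27.4 kcal/mol. This barrier lies over the upper end of the span in which eight of ten of the card's barriers lie. The estimate came out 8.1 kcal/mol too low, a miss larger than the card's mean error of 2.6 kcal/mol. At the saddle point, for C3-C5 eight of ten of the card's reactions have 2.07 Å to 2.18 Å, the card estimates 2.13 Å, and the calculation gives 2.10 Å; for C1-C4 eight of ten of the card's reactions have 2.26 Å to 2.47 Å, the card estimates 2.38 Å, and the calculation gives 2.29 Å. Judged by how far the bond changes have come, the transition state is central.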